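At the reactant end of the path the molecule is still whole: `[H]/N=[C:2](\[NH2:1])[CH:9](C)[CH:7]=C`. The amidine carbon C2 carries the amino nitrogen N1 and the imine nitrogen, and it is bonded to C9. That carbon bears a methyl group and the vinyl group, whose inner carbon is C7. The products are `C[CH:9]=[C:2]=N` and `C=[CH:7][NH2:1]`, so the vinyl group ends on nitrogen and the rest of the skeleton is released as a cumulated fragment. Reading the drawn structures against one another gives the list of changes. N1-C7 forms. C9-C7 breaks. C2-N1 breaks. C9-C2 rises to a double bond. The four reacting atoms N1, C2, C9 and C7 make up a ring of four atoms at the transition state.

Several matters remain open from the drawings alone. Where on the path does the amino group let go of C2, relative to its arrival at C7? Where does the transition state lie? How high is the barrier for an exchange through so small a ring?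

Two conventions are needed to follow the path. For the bonding descriptors, by bond order is meant the Wiberg bond order in the IAO basis, by charge the IAO charge. For the energies, the level is B3LYP-D3(BJ)/def2-SVP in the gas phase and the energies are given in electronic energy, unless something else is named; a barrier is counted from the minimum at the reactant end of the path.

The place to look at the outset is the gap between N1 and C7, alongside the two single bonds that are to be given up. In the calculation, at 25% of the stretch of the path in which the bonds change the electronic energy at B3LYP-D3(BJ)/def2-SVP in the gas phase is 27.5 kcal/mol above the minimum at the reactant end of the path, with N1-C7 at 2.34 Å (bond order 0.04), C9-C7 at 1.55 Å (0.98), C2-N1 at 1.44 Å (1.00).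

The next thing to examine is the vinyl carbon C7 once it stands between its two partners, and the state of the link that holds N1 to the amidine carbon. Further toward the products, at 75% of that stretch the energy is 83.6 kcal/mol, with N1-C7 at 1.48 Å (bond order 0.95), C9-C7 at 2.38 Å (0.13), C2-N1 at 1.66 Å (0.64).

The position of the saddle point is settled by the computed path: the transition state lies at 59% of the stretch of the path in which the bonds change. As a description of its character, judged by how far the bond changes have come, the transition state is central. The course of the whole exchange is also characterised, in that the path runs in one stage.

On the question of sequence for the two bonds at nitrogen, along the path N1-C7 changes before C2-N1. The same pair can be inspected at the saddle point itself, where the finding is that at the transition state, C2-N1 is less advanced than N1-C7.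

There remains the height of the climb. The path's own level yields a 94.1 kcal/mol barrier in electronic energy above the minimum at the reactant end of the path at B3LYP-D3(BJ)/def2-SVP in the gas phase. A single-point refinement on the same geometries returns a 95.7 kcal/mol barrier in electronic energy above the minimum at the reactant end of the path at ωB97M-V/def2-TZVP//B3LYP-D3(BJ)/def2-SVP in the gas phase.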